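`COC(=O)C[N:7]=[N+:2]=[N-:3].FC(F)C[C:8]#[CH:4]>>COC(=O)C[n:7]1[n:2][n:3][cH:4][c:8]1CC(F)F`

`COC(=O)C[N:7]=[N+:2]=[N-:3].FC(F)(F)C[C:8]#[CH:4]>>COC(=O)C[n:7]1[n:2][n:3][cH:4][c:8]1CC(F)(F)F`

The two reactions drawn here belong to one class: read from left to right, each is a 1,3-dipolar cycloaddition of an azide to an alkyne.

The two structures differ at one position: the end carbon of the alkyne's side chain bears two fluorines and a hydrogen in the difluoromethyl member and three fluorines in the trifluoromethyl member. The azide is the same in both members, methyl azidoacetate: a methyl ester whose carbonyl carbon is joined to a methylene, which in turn is joined to N7 of the chain N7, N2, N3. As drawn, N2 carries a formal positive charge and N3 a formal negative charge. Each alkyne is a terminal alkyne with a chain of four carbons. C4 is the alkyne carbon that bears hydrogen, and C8 is the alkyne carbon that bears the side chain. In both members, two bonds form, N7-C8 and N3-C4, and no bond breaks: N2-N3 and C8-C4 remain as bonds of the new ring. The changed group is on neither of the atoms that gain a bond, but on an atom next to one. A methylene stands between it and C8, so the group's carbon lies two bonds from C8. Each product holds a five-membered triazole ring of three nitrogens and two carbons. In that ring, N7 bears the methylene of the ester chain, C8 bears the fluorinated side chain, and C4 bears hydrogen.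

The zero of both barriers is the separated molecules; the barriers are told in electronic energy, in the gas phase; one set of geometries, from B3LYP-D3(BJ)/def2-SVP, serves both levels; gaps of 1.0 kcal/mol or less are left uncalled.

The barriers at B3LYP/def2-SVP are 18.1 kcal/mol for the difluoromethyl member and 19.3 kcal/mol for the trifluoromethyl member; the gap is 1.2 kcal/mol, and the lower barrier is the difluoromethyl member's.

At B3LYP-D3(BJ)/def2-SVP the calculation gives 11.7 kcal/mol for the difluoromethyl member and 11.9 kcal/mol for the trifluoromethyl member, a gap of 0.2 kcal/mol: too close to call.

Between B3LYP/def2-SVP and B3LYP-D3(BJ)/def2-SVP the two barriers move by -6.4 kcal/mol (the difluoromethyl member) and -7.4 kcal/mol (the trifluoromethyl member); taken as the trifluoromethyl member's barrier less the difluoromethyl member's, the gap is +1.2 kcal/mol at B3LYP/def2-SVP and +0.2 kcal/mol at B3LYP-D3(BJ)/def2-SVP, a move of 1.0 kcal/mol.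

Across 420 counted pairs of 327 reactions in this class, the median size of a barrier's move is 6.4 kcal/mol, that of a gap's move 0.6 kcal/mol; 1.4 kcal/mol or less holds for eight of ten gaps; counted over the 213 pairs whose gap is called at B3LYP/def2-SVP: the same order at B3LYP-D3(BJ)/def2-SVP in 163, the other order in 7, too close to call in 43; this pair is one of those counted.

As for a further pair of this class, the gap at B3LYP/def2-SVP stands for the gap at B3LYP-D3(BJ)/def2-SVP, give or take 1.4 kcal/mol in eight cases of ten; the barriers themselves move at least twice as far: 6.4 kcal/mol in the median against 0.6 kcal/mol; none of these numbers says how accurate either level is.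

For this pair the gap's move is 1.0 kcal/mol: within the 1.4 kcal/mol of eight in ten; and the order that is called at B3LYP/def2-SVP cannot be called at B3LYP-D3(BJ)/def2-SVP.

How often such an estimate holds was counted on some computed cases of the class; for further cases it may hold less often.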